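Question: for the step `Clc1cc[nH:3][c:2](=[O:8])n1.[OH2:7]>>Clc1cc[n:3][c:2]([OH:8])n1.[OH2:7]`, which bonds change, what does the transition state look like, and how high is the barrier?

Answer: start with the groups on the reacting atoms. N3 carries H3, and its ring neighbour C2 carries O8 as a carbonyl oxygen. The other ring neighbour of C2 is the second ring nitrogen, which is bonded to the carbon with the chlorine. Partner A is `[O:8]=[c:2]1nc(Cl)cc[nH:3]1`, which bears C2, N3, H3 and O8, and partner B is `[OH2:7]`, which bears H7 and O7. The step drawn here, read from left to right, is a tautomerisation by a 1,3-proton shift over one relay molecule.

Two bonds must break, H3-N3 and O7-H7, and two must form, H3-O7 and O8-H7. O7 thus receives H3 and hands H7 on to O8. In the drawing, C2-O8 drops to a single bond. Two questions are open at this stage. Does O7 take up H3 in the same motion as it gives up H7? And what does each partner pay to reach the saddle point?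

Take the geometry next. The bonds that break begin from an H3-N3 distance of 1.03 Å at the reactant end of the path and an O7-H7 distance of 0.98 Å. The forming bonds end at an H3-O7 distance of 0.98 Å at the product end of the path and an O8-H7 distance of 1.00 Å. Between these ends, the optimised saddle point has 1.12 Å for H3-O7 and 1.37 Å for O8-H7 and 1.43 Å for H3-N3 and 1.11 Å for O7-H7 at the transition state.

How far has each bond come? By bond order is meant the Wiberg bond order in the IAO basis, by charge the IAO charge, at B3LYP-D3(BJ)/ma-def2-SVP (with p functions on hydrogen). For the hydrogen leaving N3, H3-N3 stands at 63% of its change in bond order at the transition state and H3-O7 stands at 63% of its change in bond order. For the hydrogen arriving on O8, O7-H7 stands at 37% of its change in bond order and O8-H7 stands at 37% of its change in bond order. Along the path H3-O7 and H3-N3 change together, and along the path O8-H7 and O7-H7 change together. The path has a single stage. Where does the saddle point lie between the two ends? On average the four forming and breaking bonds stand at 50% of their change in bond order at the transition state, and the saddle point is central.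

Which partner gives electrons on the way there? Partner B has given up 0.15 e of charge at the transition state, and partner A has taken up 0.15 e of charge at the transition state.

Now the energies. The level is ωB97M-V/def2-TZVP//B3LYP-D3(BJ)/ma-def2-SVP (with p functions on hydrogen) in a conductor-like polarizable continuum model of water, the energies are given in electronic energy and a barrier is counted from the complex of the two partners, unless something else is named; the geometries were optimised in that medium too. What does it cost to bend each partner into shape? The electronic distortion energy of partner B at B3LYP-D3(BJ)/ma-def2-SVP (with p functions on hydrogen) in a conductor-like polarizable continuum model of water, 9.5 kcal/mol, is smaller than that of partner A, 45.4 kcal/mol. The contact between the two partners brings an electronic interaction energy of -45.0 kcal/mol between the two distorted partners at the transition state at B3LYP-D3(BJ)/ma-def2-SVP (with p functions on hydrogen) in a conductor-like polarizable continuum model of water.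

How high is the climb? The calculation gives a 16.6 kcal/mol barrier at ωB97M-V/def2-TZVP//B3LYP-D3(BJ)/ma-def2-SVP (with p functions on hydrogen) in a conductor-like polarizable continuum model of water, in electronic energy, above the complex of the two partners. Where does the step end? It closes with a reaction energy of 3.8 kcal/mol at ωB97M-V/def2-TZVP//B3LYP-D3(BJ)/ma-def2-SVP (with p functions on hydrogen) in a conductor-like polarizable continuum model of water, in electronic energy, between the minima at the two ends of the path.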